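The step begins from this drawing: `Clc1ccc(-c2ccccc2[CH:3]=[O:6])cn1.[FeH2:5]<-1<-2(<-[P](c3ccccc3)(CC[NH:4]1CC[P:1]2(c1ccccc1)c1ccccc1)c1ccccc1)<-[C-]#[O+]>>[FeH+:5]<-1<-2(<-[C-]#[O+])<-[P:1](CC[NH:4]2CC[P]1(c1ccccc1)c1ccccc1)(c1ccccc1)c1ccccc1.Clc1ccc(-c2ccccc2[CH2:3][O-:6])cn1`. Walking in from the far end of the aldehyde partner, one meets a chlorine on a pyridine ring, then an aryl link from that ring to a benzene ring, and on the neighbouring carbon of the benzene ring the aldehyde group, with its own hydrogen on C3 and O6 doubly bonded to C3. The neural network potential OrbMol v2 gave energies and geometries. Past O6 the walk crosses to the second molecule and arrives first at N4, which carries H4. From N4 an ethane chain leads to P1, and P1 leads on to Fe5, which also carries H5a and H5b. At the start Fe5 holds carbon monoxide and an amine pincer with two diphenylphosphino arms. In the drawing an arrow marks a bond for which the ligand gives both electrons. By the drawing, C3-H5a forms while Fe5-H5a breaks. The drawing shows a hydride transfer from iron to a carbonyl carbon, which gives an ion pair. In the end structure O6 bears a negative charge and Fe5 a positive one, and H5b stays on Fe5.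

The drawing leaves several matters open. Do the partners stay apart before the transfer, or do they meet first? The two drawn molecules make up a single complex at the start. Which spin state does the iron take along the way? The complex was taken as a singlet throughout. Bond lengths at the start and the end are left out, as too few were checked.

How far does H5a stand from Fe5 and from C3 at the top? C3-H5a is 1.61 Å at the top, and at the top Fe5-H5a comes to 1.65 Å. Does O6 reach H4 there, with H4 still on N4? At the top O6···H4 comes to 1.75 Å, and N4-H4 comes to 1.03 Å at the top. What do the remaining bonds look like at that point? O6-C3 is 1.25 Å at the top, and Fe5-H5b is 1.53 Å at the top. Fe5-N4 is 2.06 Å at the top, and Fe5-P1 comes to 2.19 Å at the top.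

Does H5a part from Fe5 altogether at the finish, and where does H4 go? At the end H5a still bridges to Fe5, although the drawing gives no bond. At the end H4 is still on N4 and holds O6, and the two ions lie together as a pair.

What does the passage cost in energy? OrbMol v2 approximates ωB97M-V/def2-TZVPD, and a small network taught at that level on like steps corrected the electronic energies. Zero-point energy is missing from the electronic energies, while a hydrogen moves in this step. The scale is gas-phase electronic energy, from the starting minimum. The transfer passes through a saddle point 4.8 kcal/mol above the start. One arrangement and conformer of the partners was followed, and a lower one is not ruled out. The end lies 1.4 kcal/mol above the start, and the path carries a return barrier of 3.4 kcal/mol. This is a single step of the cycle, from a complex treated as already formed.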